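Which bonds have to be made and broken in `C[C:2]1=[C:1](C=O)[CH2:6][N:3]=[N:8][CH2:7]1>>C[C:2]([C:1](C=O)=[CH2:6])=[CH2:7].[N:3]#[N:8]`? The step drawn here, read from left to right, is a retro-Diels-Alder loss of dinitrogen from a 3,6-dihydropyridazine to a diene. Two bonds break, C6-N3 and C7-N8; the other changes lie in the order of bonds already present. The reactant is a six-membered ring of C1, C2, C7, N8, N3 and C6, with a double bond between C1 and C2 and another between N3 and N8. C6 and C7 are methylene carbons, each bonded to one ring nitrogen. C1 carries the formyl group and C2 the methyl group. C6-C1 and C2-C7 each rise to a double bond, while C1-C2 drops to a single bond. N8-N3 rises to the triple bond of dinitrogen, which leaves as a molecule of its own. The diene is the open chain C6, C1, C2, C7, with methylene carbons at both ends. The zero of every barrier is the reactant at its lowest located minimum; the structures are the gas-phase ones throughout, and a solvent model is laid on them in single-point calculations; the barriers told here are electronic energies, all at B3LYP-D3(BJ)/def2-SVP. The barrier of this step is 10.9 kcal/mol in the gas phase, 12.4 kcal/mol in a conductor-like polarizable continuum model of toluene: a change of +1.5 kcal/mol. Among the steps counted for the class, 345 in all, this change of medium moves the barrier by +1.0 kcal/mol in the median; +0.5 kcal/mol to +1.2 kcal/mol covers eight of ten steps; this step, itself counted, lies above that span. For a further step that belongs to this class, the barrier in the conductor-like model of toluene is estimated as the one in the gas phase plus 1.0 kcal/mol; the margin on that is 0.5 kcal/mol (so far does the span reach from its median); that margin is on the change of medium alone. Worked through for this step, 10.9 kcal/mol plus 1.0 kcal/mol equals 11.9 kcal/mol; the barrier computed in the conductor-like model of toluene is 12.4 kcal/mol, so that 0.5 kcal/mol lies between the two, inside the margin; with nothing added the gap would be 1.5 kcal/mol; a step past the span's end nearer the median may still be inside the margin, which goes by the longer side.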